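`CC(C)(C)/[CH:4]=[CH:9]/[CH2:2][N:8]=[N+:3]=[N-:5]>>CC(C)(C)[C@@H:4]([CH:9]=[CH2:2])[N:5]=[N+:3]=[N-:8]`

`COc1cccc(/[CH:4]=[CH:9]/[CH2:2][N:8]=[N+:3]=[N-:5])c1>>COc1cccc([C@H:4]([CH:9]=[CH2:2])[N:5]=[N+:3]=[N-:8])c1`

Each of the two reactions drawn here, read from left to right, is a [3,3]-sigmatropic shift of an allylic azide (Winstein rearrangement).

The single change between the two structures is the group on C4. The tert-butyl member carries there a saturated carbon bearing three methyl groups; the 3-methoxyphenyl member carries a benzene ring joined through one ring carbon, with a methoxy group on the ring carbon meta to that junction. The rest of each reactant is the same primary allylic azide. C4 is joined by a trans double bond to C9, C9 is joined to the methylene carbon C2, and C2 holds the azide through N8, with N3 in the centre of the azide and N5 at its free end. In each reaction the N5-C4 bond forms and the N8-C2 bond breaks. C2-C9 rises to a double bond, and C9-C4 drops to a single bond. The changed group stands directly on C4, an atom that receives a new bond, and its own link to C4 stays intact. Each product is a secondary allylic azide with N8 as the free end of the azide. Its C4 holds a hydrogen, N5, the changed group and a vinyl group made of C9 and C2, and it is a stereocentre, drawn with one configuration.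

Every barrier below is an electronic energy at B3LYP-D3(BJ)/def2-SVP; one set of geometries, from the gas phase, serves both media; two barriers that lie 1.0 kcal/mol or less apart count as too close to call; the two barriers have one kind of zero: the reactant at its lowest located minimum.

In the gas phase the calculation gives 23.5 kcal/mol for the tert-butyl member and 25.1 kcal/mol for the 3-methoxyphenyl member; the gap is 1.6 kcal/mol, and the lower barrier is the tert-butyl member's.

The tert-butyl member comes to a barrier of 22.8 kcal/mol in a conductor-like polarizable continuum model of toluene, the 3-methoxyphenyl member to one of 23.9 kcal/mol; the gap is 1.1 kcal/mol, and the lower barrier is the tert-butyl member's.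

Set against the gas phase, the conductor-like model of toluene moves the tert-butyl member's barrier by -0.7 kcal/mol and the 3-methoxyphenyl member's by -1.2 kcal/mol: the gap (the 3-methoxyphenyl member's barrier less the tert-butyl member's) goes from +1.6 kcal/mol to +1.1 kcal/mol and so moves by 0.5 kcal/mol.

Across 106 counted pairs of 82 reactions in this class, 0.8 kcal/mol is the median size of a barrier's move and 0.7 kcal/mol that of a gap's; eight of ten gaps move by 1.0 kcal/mol or less; among the 92 pairs with a called gap in the gas phase the order is the same in the conductor-like model of toluene for 91, the other way round for none and too close to call for 1; this pair is one of those counted.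

Turning to a further pair of the class, what the gap is in the gas phase serves as the estimate in the conductor-like model of toluene, and 1.0 kcal/mol is what eight of ten keep within; against a gap's 0.7 kcal/mol, a barrier's own median move is 0.8 kcal/mol: more, but not twice as much; the 1.0 kcal/mol comes from the spread of the gaps' moves and holds nothing of the error of the continuum model.

Worked on this pair: a move of 0.5 kcal/mol, within the 1.0 kcal/mol that eight of ten keep; and the order stands: the lower barrier is the tert-butyl member's in the gas phase and in the conductor-like model of toluene.

How often such an estimate holds was counted on some computed cases of the class; for further cases it may hold less often.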